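How far can the median of a class stand in for the barrier of one reaction that belongs to it? Let us put one case on the board and walk through it slowly.

We start with the structures. The reactant is `C[c:9]1[cH:5][c:3](O)[nH][c:8]1C`. It is a five-membered ring with one nitrogen that carries a hydrogen. C3 bears the hydroxyl group, C5 bears a hydrogen, and C9 and C8 bear a methyl group apiece. C3 and C8 are the two carbons next to the nitrogen, one on either side of it. The product is `C[C:9]1=[CH:5][C:3]2(O)N[C:8]12C`. Here C3 and C8 are bonded to one another, so the nitrogen now sits in a three-membered ring with them, and C3, C5, C9 and C8 make up a four-membered ring fused to it.

What has to happen between the two drawings? One new bond, C3-C8, forms. In the product drawing C9-C5 is a double bond, while C3-C5 and C8-C9 are single bonds. Nothing leaves the molecule and no bond breaks.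

Now we need an energy, and with it a convention: barriers are counted from the minimum at the reactant end of the path; unless something else is named they are given in electronic energy, in the gas phase, at ωB97M-V/def2-TZVP//B3LYP-D3(BJ)/def2-SVP. How high is the climb for closing C3-C8 across the ring? For this reaction we find a barrier of 91.9 kcal/mol in electronic energy above the minimum at the reactant end of the path at ωB97M-V/def2-TZVP//B3LYP-D3(BJ)/def2-SVP in the gas phase. And where does the bicyclic product lie? The same path ends with a reaction energy of 69.3 kcal/mol in electronic energy between the minima at the two ends of the path at ωB97M-V/def2-TZVP//B3LYP-D3(BJ)/def2-SVP in the gas phase.

Only now do we turn to the relatives of this reaction. By what do they count as relatives, and how many are there?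

The class is defined by the bonds that form and change their bond order (C3-C8 forms, and C3-C5 and C9-C5 and C8-C9 change their bond order), by one reactant molecule and by the RGD1 data set, computed anew at B3LYP-D3(BJ)/def2-SVP; nothing else is shared by rule. The numbers of the class are counted over the 37 reactions of this class from the RGD1 data set that we have computed anew, each with a path of our own that joins its two ends.

Over that set we get a median barrier of the class of 84.2 kcal/mol in electronic energy above the minimum at the reactant end of the path. That is our anchor. The spread around it is marked by a 10th-percentile barrier of the class of 80.1 kcal/mol and a 90th-percentile barrier of the class of 96.4 kcal/mol.

What does the card say for our case when our case is taken out of the count? Here the class card's estimate of 83.5 kcal/mol for the barrier in electronic energy above the minimum at the reactant end of the path at ωB97M-V/def2-TZVP//B3LYP-D3(BJ)/def2-SVP in the gas phase, made without this reaction, came out 8.4 kcal/mol too low. How well does this way of estimating do over the whole set? The test yields a mean absolute error of 6.6 kcal/mol for the card's own estimate of the barrier in electronic energy (the median of the other members), each member left out in turn, and for 16% of the members the left-out estimate lies within two kcal/mol of the calculated barrier.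

The geometry of the saddle point is left. How long is the forming bond there across the set? We have a median C3-C8 length of 1.88 Å at the transition states of the class and a 90th-percentile C3-C8 length of 1.94 Å. For our own reaction the class card's estimate of 1.89 Å for C3-C8 at the transition state, made without this reaction, came out 0.02 Å too long. The optimised saddle point itself has a C3-C8 distance of 1.87 Å at the transition state.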